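Let us start with what sits on the reacting atoms in the step on the board: `CS(=O)(=O)[N:3]=[N+:9]=[N-:1].COB(OC)[C:7]#[CH:2]>>COB(OC)[c:7]1[n:3](S(C)(=O)=O)[n:9][n:1][cH:2]1`. In the azide, N3 carries the methanesulfonyl group, N9 stands in the middle of the chain and N1 is the free end. In the alkyne, C7 carries the boron with its two methoxy groups, and C2 carries a hydrogen. Reading the labels from left to right, N3-C7 forms and N1-C2 forms, so two new bonds join the molecules. The product holds a five-membered ring. In that ring the boron group stays on C7 and the methanesulfonyl group stays on N3, and these two atoms are neighbours.

As drawn, from left to right, this step is a 1,3-dipolar cycloaddition of an azide to an alkyne.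

We take the saddle point and the minima on both sides from B3LYP-D3(BJ)/def2-SVP, and each further level is a single point on those structures. What does each change of level do to the barrier of this one saddle point? How high is the barrier at each level? And what is the reaction energy at each?

The level is B3LYP-D3(BJ)/def2-SVP in the gas phase, the energies are given in electronic energy and a barrier is counted from the separated molecules, unless something else is named.

We start with the shifts, one level at a time. Set against B3LYP-D3(BJ)/def2-SVP, M06-2X/6-311+G(d,p)//B3LYP-D3(BJ)/def2-SVP raises the barrier, counted from the separated molecules, by 7.4 kcal/mol; both barriers are in electronic energy in the gas phase. We note that on the board and turn to the next single point. Set against B3LYP-D3(BJ)/def2-SVP, ωB97M-V/def2-TZVP//B3LYP-D3(BJ)/def2-SVP raises the barrier, counted from the separated molecules, by 8.9 kcal/mol; both barriers are in electronic energy in the gas phase. The third single point keeps the basis set of the geometry's own level and changes the functional. Set against B3LYP-D3(BJ)/def2-SVP, ωB97X-D/def2-SVP//B3LYP-D3(BJ)/def2-SVP raises the barrier, counted from the separated molecules, by 5.2 kcal/mol; both barriers are in electronic energy in the gas phase.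

With the shifts written down, we turn to the barriers themselves. Level after level on the same structures (the saddle point and the minima on both sides, from B3LYP-D3(BJ)/def2-SVP), the barrier in electronic energy above the separated molecules in the gas phase reads 6.7 kcal/mol at B3LYP-D3(BJ)/def2-SVP, 14.1 kcal/mol at M06-2X/6-311+G(d,p), 15.6 kcal/mol at ωB97M-V/def2-TZVP and 11.9 kcal/mol at ωB97X-D/def2-SVP.

Now we look at the other end of the path, the product against the two starting molecules, in the same order of levels. The calculation gives a -67.6 kcal/mol reaction energy at B3LYP-D3(BJ)/def2-SVP in the gas phase, in electronic energy, between the separate, relaxed molecules of the two sides. Beside it we write a -65.4 kcal/mol reaction energy at M06-2X/6-311+G(d,p)//B3LYP-D3(BJ)/def2-SVP in the gas phase, in electronic energy, between the separate, relaxed molecules of the two sides. The next line on the board carries a -63.7 kcal/mol reaction energy at ωB97M-V/def2-TZVP//B3LYP-D3(BJ)/def2-SVP in the gas phase, in electronic energy, between the separate, relaxed molecules of the two sides. Our list closes with a -73.2 kcal/mol reaction energy at ωB97X-D/def2-SVP//B3LYP-D3(BJ)/def2-SVP in the gas phase, in electronic energy, between the separate, relaxed molecules of the two sides.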